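We stand at the reactant end of the path and write down what is on the board. On one side is `[O-:3][O+:7]=[C:5](c1ccc(Cl)cc1)c1ccc(Cl)cc1`. Its carbon C5 carries two para-chlorophenyl rings and a double bond to O7; O7 bears a formal positive charge and is joined to O3, which bears a formal negative charge. On the other side is ammonia, `[NH3:1]`, with N1 and one of its hydrogens, H1, as the atoms we care about. The step as drawn, with the labels we will use, is `Clc1ccc([C:5](c2ccc(Cl)cc2)=[O+:7][O-:3])cc1.[NH3:1]>>Clc1ccc([C:5](c2ccc(Cl)cc2)([O:7][OH:3])[NH2:1])cc1`. The step drawn here, read from left to right, is an addition of an N-H bond across a carbonyl oxide.

Reading the right-hand side, we find C5 joined to N1 and to O7, O7 joined to O3, and the former H1 sitting on O3, with no formal charges anywhere. Two bonds form, C5-N1 and O3-H1, and one breaks, N1-H1. C5-O7 drops to a single bond. These are the bonds we keep in view as we walk along.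

Two conventions go on the board. Unless the sentence names something else, read every energy as electronic energy at B3LYP-D3(BJ)/def2-SVP in the gas phase and every barrier as measured from the complex of the two partners. As for the bonds, bond orders are Wiberg bond orders in the IAO basis.

Now we walk, with our eyes on C5 and N1, on O3 and H1. We stop at a point on the climb: once 25% of the stretch of the path in which the bonds change lies behind, the electronic energy at B3LYP-D3(BJ)/def2-SVP in the gas phase has come to 6.4 kcal/mol above the complex of the two partners; C5-N1 measures 2.17 Å (bond order 0.25), O3-H1 measures 1.82 Å (0.10), N1-H1 measures 1.04 Å (0.82).

Where does the transition state lie? The transition state lies at 42% of the stretch of the path in which the bonds change. How high is it? The calculation gives a 7.5 kcal/mol barrier at B3LYP-D3(BJ)/def2-SVP in the gas phase, in electronic energy, above the complex of the two partners. Beside it stands a 6.7 kcal/mol barrier at ωB97M-V/def2-TZVP//B3LYP-D3(BJ)/def2-SVP in the gas phase, in electronic energy, above the complex of the two partners.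

How far have the bonds changed at that saddle point? The three forming and breaking bonds have made 25% of their change in bond order at the transition state, on average: by that measure (under 40% early, over 60% late) it is early; where it lies on the way, in per cent of the stretch, is another measure.

Next, the hydrogen. H1 goes from N1 to O3 across the step as drawn. Do O3-H1 and N1-H1 change together or one after the other? Along the path O3-H1 and N1-H1 change together.

And how does C5-N1 stand against those two at the transition state? C5-N1 is further along than O3-H1 at the transition state, and at the transition state, C5-N1 is further along than N1-H1.

We walk on over the top. The next stop has our eyes on C5-N1, O3-H1 and N1-H1 again: once 75% of the stretch of the path in which the bonds change lies behind, the electronic energy at B3LYP-D3(BJ)/def2-SVP in the gas phase has come to 10.9 kcal/mol below the complex of the two partners; C5-N1 measures 1.70 Å (bond order 0.84), O3-H1 measures 1.03 Å (0.65), N1-H1 measures 1.53 Å (0.24).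

The path goes on beyond the point at 75% of that stretch: the energy there is still 15.7 kcal/mol above the minimum at the product end of the path. The step as a whole comes out with a reaction energy of -26.6 kcal/mol at B3LYP-D3(BJ)/def2-SVP in the gas phase, in electronic energy, between the minima at the two ends of the path.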